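`CC[C:7](=[O:9])/[CH:8]=[C:6](/C)[O:1][C:5](=O)CC#N`

An ethyl group sits on C7 and a methyl group on C6 in the reaction `CC[C:7](=[O:9])/[CH:8]=[C:6](/C)[O:1][C:5](=O)CC#N>>CC/[C:7]([O:9][C:5](=O)CC#N)=[CH:8]/[C:6](C)=[O:1]`. The step drawn here, read from left to right, is a 1,5-shift of an acyl group between the two oxygens of an enol ester of a 1,3-dicarbonyl compound. In the reactant, C7 is a ketone carbon: it carries the ethyl group, a double bond to O9 and a single bond to C8. C8 bears one hydrogen and is joined by a double bond to C6. C6 carries the methyl group and O1, and O1 links C6 to C5. C5 is the carbonyl carbon of the ester group: besides its own carbonyl oxygen it bears a methylene group, and that methylene group carries the cyano group. The acyl group of this step is thus a cyanoacetyl unit, bound through C5. The double bond between C8 and C6 is drawn with C7 and O1 on the same side. Neither structure contains a ring, and every atom is drawn uncharged. At C5, the new bond O9-C5 forms and O1-C5 breaks, while C5 keeps its carbonyl oxygen and its methylene group. Four bonds of the chain between the two oxygens change their order: C7-C8 rises to a double bond, C6-O1 rises to a double bond, O9-C7 drops to a single bond, and C8-C6 drops to a single bond. New in the product are the ester link from C7 through O9 to C5 and the ketone at C6, which now bears the methyl group and a double bond to O1; the new double bond between C7 and C8 is drawn with O9 and C6 on the same side. Counted from the reactant at its lowest located minimum; in this class one molecule passes through the saddle point; all at B3LYP-D3(BJ)/def2-SVP in the gas phase, the geometries and harmonic frequencies too. Zero-point energy is what a molecule's vibrations keep at absolute zero; a barrier takes in its change from starting point to saddle point. This reaction's barrier: 10.7 kcal/mol in electronic energy, 10.4 kcal/mol with zero-point energy; the correction is -0.3 kcal/mol. 213 reactions of the class are counted: their median correction is -0.5 kcal/mol, and four of five run from -0.9 kcal/mol to -0.3 kcal/mol. What to try on a further reaction of the class: take off 0.5 kcal/mol, allow a margin of 0.4 kcal/mol; at least four cases in five stayed inside that. 10.7 kcal/mol less 0.5 kcal/mol leaves 10.2 kcal/mol; computed: 10.4 kcal/mol; the gap, 0.2 kcal/mol, lies inside the margin.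

How often such an estimate holds was counted on some computed cases of the class; for further cases it may hold less often.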